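`C[C:9](=[CH2:3])[C:7](F)=[CH2:4].C/[N:2]=[CH:1]/c1cccnc1`

Let us look at what sits on the reacting atoms. One molecule ends in two methylene carbons, C3 and C4. C4 is joined to C7, which bears the fluorine, and C3 is joined to C9, which bears a methyl group. In the other molecule, C1 bears a hydrogen and a pyridine ring, and N2 bears a methyl group. On the board, the step is `C[C:9](=[CH2:3])[C:7](F)=[CH2:4].C/[N:2]=[CH:1]/c1cccnc1>>C[C:9]1=[C:7](F)[CH2:4][C@@H:1](c2cccnc2)[N:2](C)[CH2:3]1`.

The step drawn here, read from left to right, is a hetero-Diels-Alder reaction of a diene with a heterodienophile.

Reading across the two sides, C4-C1 and C3-N2 are the new bonds. C1-N2 drops to a single bond, C4-C7 and C9-C3 each drop to a single bond, and C7-C9 rises to a double bond. At the saddle point the reacting atoms form a ring of six atoms, and the shape is endo. That saddle point and the minima on both sides were optimised at B3LYP-D3(BJ)/def2-SVP in the gas phase, and every other level here is a single point on those geometries.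

So we have two questions for the calculation. How high is the barrier at each level, and how far does each level stand from the geometry's own? And what reaction energy belongs to each of them? Energies are given in electronic energy at B3LYP-D3(BJ)/def2-SVP in the gas phase and a barrier is counted from the separated molecules, unless something else is named.

We begin with the basis set, keeping the same functional: in electronic energy in the gas phase, the change from B3LYP-D3(BJ)/def2-SVP to B3LYP-D3(BJ)/6-31G(d)//B3LYP-D3(BJ)/def2-SVP moves the barrier, counted from the separated molecules, by 1.0 kcal/mol: the two values count as about the same. Next we change the functional on the same basis set, and in electronic energy in the gas phase, the change from B3LYP-D3(BJ)/def2-SVP to PBE0-D3(BJ)/def2-SVP//B3LYP-D3(BJ)/def2-SVP lowers the barrier, counted from the separated molecules, by 2.1 kcal/mol. Then comes the level that differs in both functional and basis set, and in electronic energy in the gas phase, the change from B3LYP-D3(BJ)/def2-SVP to ωB97M-V/def2-TZVP//B3LYP-D3(BJ)/def2-SVP raises the barrier, counted from the separated molecules, by 7.3 kcal/mol.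

Now for the barriers themselves, with the geometry's own level at the head of the same order: on the geometries optimised at B3LYP-D3(BJ)/def2-SVP, the saddle point's and those of the minima on both sides, the barrier in electronic energy above the separated molecules in the gas phase comes to 17.3 kcal/mol at B3LYP-D3(BJ)/def2-SVP, 18.3 kcal/mol at B3LYP-D3(BJ)/6-31G(d), 15.2 kcal/mol at PBE0-D3(BJ)/def2-SVP and 24.6 kcal/mol at ωB97M-V/def2-TZVP.

The other end of the path is the product, set against the two molecules we started from. On the board we write a reaction energy of -32.0 kcal/mol at B3LYP-D3(BJ)/def2-SVP in the gas phase, in electronic energy, between the separate, relaxed molecules of the two sides. Under it goes a reaction energy of -31.0 kcal/mol at B3LYP-D3(BJ)/6-31G(d)//B3LYP-D3(BJ)/def2-SVP in the gas phase, in electronic energy, between the separate, relaxed molecules of the two sides. The next line carries a reaction energy of -41.9 kcal/mol at PBE0-D3(BJ)/def2-SVP//B3LYP-D3(BJ)/def2-SVP in the gas phase, in electronic energy, between the separate, relaxed molecules of the two sides. The final line carries a reaction energy of -33.3 kcal/mol at ωB97M-V/def2-TZVP//B3LYP-D3(BJ)/def2-SVP in the gas phase, in electronic energy, between the separate, relaxed molecules of the two sides.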